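`C=[C:5](C)[NH2:4].C[C:8](O)=[C:9](C)C`

Notes to self on this one. Groups as drawn: C5 carries the amino group with N4, a methyl group and a double bond to a methylene end; C8 carries a hydroxyl group, a methyl group and a double bond to C9; C9 carries two methyl groups: `C=[C:5](C)[NH2:4].C[C:8](O)=[C:9](C)C>>C=[C:5](C)[C@:8](C)(O)[C:9](C)(C)[NH2:4]`. A carbon-carbon bond forms, a carbon-nitrogen bond forms, a carbon-nitrogen bond breaks and a carbon-carbon double bond becomes a single bond: this pattern the step shares with the other members of its class, steps that start from two molecules, all from a public data set, all recomputed alike. In the steps of one class the same bonds change and the same ones share an atom; the members have at most 10 non-hydrogen atoms.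

The molecule with N4 is an enamine, its nitrogen bonded straight to an alkene carbon. The molecule with C8 and C9 is an enol, and neither of its alkene carbons bears a hydrogen. Now the bonds. C8-C5 forms between the enamine's C5 and the enol's hydroxyl-bearing carbon, which joins the two carbon skeletons. C9-N4 forms at the enol's other alkene carbon. C5-N4 breaks, so the nitrogen changes carbon, from C5 to C9. C8-C9 drops to a single bond. At the saddle point C5, N4, C9 and C8 form a ring of four atoms. What's new in the product: it is an amino alcohol, with the amino group and the hydroxyl group on neighbouring carbons. C8 now has four different substituents and is drawn as a stereocentre with one defined configuration. C9 now bears N4 beside its methyl groups, and C5 now bears C8 in the place of N4.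

Gas phase, electronic energies, barriers from the separated molecules; the geometries come from B3LYP-D3(BJ)/def2-SVP. From B3LYP/def2-SVP to B3LYP-D3(BJ)/def2-SVP this step's barrier goes from 72.6 kcal/mol to 62.8 kcal/mol: by -9.8 kcal/mol. Among the 217 steps of its class computed alike the median move is -7.1 kcal/mol; between -9.3 kcal/mol and -5.9 kcal/mol lie eight of ten: this step lies under the lower end of that span. The barrier at B3LYP-D3(BJ)/def2-SVP of a next step computed alike is estimated by its barrier at B3LYP/def2-SVP with the class's median added, give or take 2.2 kcal/mol: the sum lay that near in eight of ten or more of the steps counted. This step's own barriers, 72.6 kcal/mol at B3LYP/def2-SVP and 62.8 kcal/mol at B3LYP-D3(BJ)/def2-SVP, differ by 9.8 kcal/mol; once the median is added the distance is 2.7 kcal/mol (the sum: 65.5 kcal/mol): outside the allowance. This step is itself among the 217 steps counted.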